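In `C=C[C:8]#[N+:3][O-:6].C[C@@H](Br)[CH:4]=[O:7]>>C=C[C:8]1=[N:3][O:6][C@H:4]([C@@H](C)Br)[O:7]1`, a vinyl group sits on C8, and C4 carries a hydrogen and a neighbouring carbon bearing bromine, a methyl group and a hydrogen. As drawn, from left to right, this step is a 1,3-dipolar cycloaddition of a nitrile oxide to a carbonyl group. The nitrile oxide `C=C[C:8]#[N+:3][O-:6]` has a triple bond between C8 and N3; N3 bears a formal positive charge and is joined to O6, which bears a formal negative charge. The aldehyde `C[C@@H](Br)[CH:4]=[O:7]` holds its carbonyl group between C4 and O7, and the carbon next to C4 is a stereocentre as drawn. Two bonds form: C8-O7 joins the nitrile carbon to the carbonyl oxygen, and O6-C4 joins the oxide oxygen to the carbonyl carbon. C8-N3 drops to a double bond, and O7-C4 drops to a single bond. The product `C=C[C:8]1=[N:3][O:6][C@H:4]([C@@H](C)Br)[O:7]1` contains a new ring of five atoms, in which N3 and O6 carry no formal charge. C8 now bears O7 and the vinyl group, and C4, a new stereocentre as drawn, bears O6, O7, a hydrogen and the bromine-bearing carbon. One level throughout, B3LYP-D3(BJ)/def2-SVP, gas phase, geometries and harmonic frequencies included; in this class two molecules meet at the saddle point; each barrier is taken from the separated molecules. A barrier with zero-point energy is the electronic barrier plus the change in the energy that vibrations retain at absolute zero. In electronic energy the barrier is 7.5 kcal/mol, with zero-point energy 8.6 kcal/mol: this step's correction comes to +1.1 kcal/mol. In the 69 steps counted for this class the median correction is +1.0 kcal/mol, four in five from +0.7 kcal/mol to +1.7 kcal/mol; this step's correction lies inside that range. Adding 1.0 kcal/mol to the electronic barrier of each of these steps gave the one with zero-point energy to within 0.7 kcal/mol in at least four cases in five: the margin to keep. Tried on this step: 7.5 kcal/mol and 1.0 kcal/mol add up to 8.5 kcal/mol; the calculation gives 8.6 kcal/mol: 0.1 kcal/mol off, inside the margin.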